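`CO[CH:2]=[C:9]=O.C1[CH:4]=[CH:5]1`

The bonds at stake are C2-C5, C9-C4, C2-C9 and C4-C5, in `CO[CH:2]=[C:9]=O.C1[CH:4]=[CH:5]1>>CO[C@H:2]1[C:9](=O)[C@@H:4]2C[C@H:5]12`. The step drawn here, read from left to right, is a [2+2] cycloaddition of a ketene with an alkene to a cyclobutanone.

Take the two molecules one at a time. The ketene is methoxyketene, `CO[CH:2]=[C:9]=O`. Its C2 bears one hydrogen and a methoxy group and is joined by a double bond to C9. C9 has a second double bond, to oxygen, and carries no hydrogen. The alkene is cyclopropene, `[CH:5]1=[CH:4]C1`. Its three-membered ring is made of C4, C5 and one methylene carbon, with a double bond between C4 and C5 and one hydrogen on each of these two atoms.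

Two bonds form, and both link one molecule to the other. C2-C5 joins the methoxy-bearing carbon of the ketene to one alkene carbon. C9-C4 joins the ketene carbon that holds the oxygen to the other alkene carbon. No bond is drawn as breaking. C2-C9 drops to a single bond, and C4-C5 drops to a single bond. The double bond from C9 to oxygen stands on both sides of the drawing, and so do the two ring bonds to the methylene carbon.

The product, `CO[C@H:2]1[C:9](=O)[C@@H:4]2C[C@@H:5]21`, has a new four-membered ring made of C2, C9, C4 and C5, and the three-membered ring stays attached along C4-C5, the bond the two rings share. C9 is now a ketone carbon inside the new ring, and C2 bears the methoxy group and its hydrogen. The drawing marks a fixed arrangement at C2, C4 and C5.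

Counted from the separated molecules; in this class two molecules meet at the saddle point; all at B3LYP-D3(BJ)/def2-SVP, geometries and harmonic frequencies too, as ideal gases at 298.15 K and 1 atm each. The Gibbs free energy of activation is the electronic barrier plus the changes in zero-point energy and thermal enthalpy, plus the entropy term, which is minus the temperature times the change in entropy. In electronic energy 4.4 kcal/mol, in free energy 17.6 kcal/mol: this reaction's correction comes to +13.2 kcal/mol. By itself the entropy term is +12.3 kcal/mol: two molecules that moved freely are one unit at the saddle point, and that motion is now vibration. 86 reactions counted for the class: a median correction of +14.1 kcal/mol, four in five between +12.9 kcal/mol and +14.9 kcal/mol; here it lies inside that range. A margin of 1.2 kcal/mol around the electronic barrier plus 14.1 kcal/mol took in at least four in five of these reactions: keep it for a further reaction. 4.4 kcal/mol plus 14.1 kcal/mol makes 18.5 kcal/mol; computed: 17.6 kcal/mol; the gap, 0.9 kcal/mol, lies inside the margin.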